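For `CC(N)(C#N)[C:7](O)=[O:6].[H][H]>>CC(N)(C#N)[CH:7](O)[OH:6]`, with C7-Ha and O6-Hb to be made and Hb-Ha to be broken, how high is the barrier, where does it stand among the steps of its class, and what allowance carries over to a next step? What changes in this step is this: a carbon-hydrogen bond forms, a hydrogen-oxygen bond forms, a hydrogen-hydrogen bond breaks and a carbon-oxygen double bond becomes a single bond; the class of this step holds steps that start from two molecules, taken from a public data set and computed anew, that share one pattern of such changes with it. Membership goes by the changing bonds and by which of them share an atom, not by what else the molecules bear; the largest member has 9 non-hydrogen atoms. One molecule is `CC(N)(C#N)[C:7](=[O:6])O`, a carboxylic acid; the other is molecular hydrogen, `[H][H]`, and both are neutral as drawn. The acid carbon C7 carries the double bond to O6, a hydroxyl group and a single bond to a neighbouring carbon. That neighbouring carbon bears a methyl group, an amino group and a cyano group. In the acid, neither C7 nor O6 bears a hydrogen. The hydrogen molecule consists of Hb and Ha alone, joined by Hb-Ha, and this bond breaks. Ha goes to C7 and Hb goes to O6, two neighbouring atoms of the acid, while C7-O6 drops to a single bond. At the saddle point, C7, O6, Hb and Ha form a ring of four atoms. New in the product `CC(N)(C#N)[CH:7](O)[OH:6]` are C7-Ha and O6-Hb: C7 now bears Ha and two hydroxyl groups beside its carbon neighbour, and O6 is the oxygen of a hydroxyl group carrying Hb. Counted from the separated molecules: electronic energies, gas phase, geometries from B3LYP-D3(BJ)/def2-SVP throughout. At B3LYP-D3(BJ)/def2-SVP this step's barrier is 66.8 kcal/mol, at ωB97M-V/def2-TZVP 68.1 kcal/mol: a move by +1.3 kcal/mol. In its class, 44 steps computed alike, the same change comes to +2.1 kcal/mol in the median and to between +0.9 kcal/mol and +3.1 kcal/mol in eight of ten: this step lies inside that span. What carries over to a next step computed alike is the barrier at B3LYP-D3(BJ)/def2-SVP plus the class's median, with an allowance of 1.2 kcal/mol, as an estimate of the barrier at ωB97M-V/def2-TZVP: eight of ten or more of the counted steps lay inside. Taken as it is, this step's barrier at B3LYP-D3(BJ)/def2-SVP misses the one at ωB97M-V/def2-TZVP by 1.3 kcal/mol; with the median added the sum reads 68.9 kcal/mol and misses by 0.8 kcal/mol: within the allowance. This step is one of the 44 steps counted.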